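On the board we have `[cH:10]1[c:9]([cH:4]cc([c:8]1[O:5][C:2](C)(C)[CH:7]=[CH2:11])OC)/C=C1/C(=O)Nc2c1ccc(Cl)c2>>c1(cc2NC(/C(=C/[C:9]3=[CH:4]C=C([C:8](=[O:5])[C@H:10]3[CH2:11][CH:7]=[C:2](C)C)OC)c2cc1)=O)Cl`.

The forecaster reasoned that the ring gives up its benzene character in this step. That loss should be paid for in the barrier. The forecaster judged that the two methyl groups on C2 make it a tertiary allylic centre. That should weaken the breaking bond and stabilize the partial positive charge developing at C2, so the barrier should fall. The forecaster pictured a dissociative transition state built from an allyl-cation-like fragment and a phenoxide-like fragment. The methoxy group should help a little, and the conjugated substituent at C9 should delocalize charge (here the forecaster was mistaken, since the phenoxide charge cannot spread into a group meta to O5) and stabilize the developing dienone. Against this, the forecaster argued that C10 lies between the oxygen-bearing carbon and that large substituent, and the two methyl groups should cost something as well. It concluded that these effects should offset part of the gain.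

The forecaster expected the tertiary carbon-oxygen bond C2-O5 to be weakened early and stretched well beyond that of the parent system. It expected C11-C10 to stay long too, and it reasoned that bond breaking outruns bond making and that the terminal vinyl carbon C11 attacks a hard-to-reach ring position.

Let us read the drawing once more. In the reactant, O5 links ring carbon C8 to C2, and C2 carries two methyl groups and the vinyl group made of C7 and C11. In the product, C11 is bonded to C10, O5 is a carbonyl oxygen on C8, the C11-C7 double bond has become single, and C7 and C2 share a double bond. Two bonds are at stake for us: C11-C10 forms and C2-O5 breaks.

The drawing shows the Claisen rearrangement of an allyl aryl ether.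

The origin of the energies and coordinates is the neural network potential OrbMol v2. Values are gas-phase electronic energy, measured from the minimum on the reactant side.

How high is the barrier? The computation yields a barrier of 32.0 kcal/mol. The blind forecast of 30.0 kcal/mol for the barrier proved 2.0 kcal/mol too low. For the balance of the step we write down a reaction energy of 6.2 kcal/mol from start to end of the path. A single initial conformer lies behind the barrier.

Now we look at the transition state itself. Bond orders are of Wiberg's kind, by GFN2-xTB. The two drawn bonds carry a C11-C10 bond order of 0.34 in the transition state and a C2-O5 bond order of 0.26. Within the ring we read a C8-C10 bond order of 1.21, a C10-C9 bond order of 1.21 and a C9-C4 bond order of 1.50. Around the oxygen and the allyl unit we read an O5-C8 bond order of 1.47, a C7-C2 bond order of 1.41 and a C11-C7 bond order of 1.48.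

Then the distances. For the breaking bond we write C2-O5 at 1.46 Å at the reactant end, and beside it C2-O5 at 2.13 Å at the transition state. The forecast of 2.35 Å for C2-O5 came out 0.22 Å too long. For the forming bond we write C11-C10 at 1.57 Å at the path's end, and beside it C11-C10 at 2.17 Å at the saddle. The forecast of 2.40 Å for C11-C10 turned out 0.23 Å too long. The potential was built to copy ωB97M-V with def2-TZVPD. One shift fitted to DFT on steps of this kind lowered the energy of the saddle point by three tenths of a kcal/mol.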